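Groups first, as drawn in `[CH3:9][OH:6].C/[N:7]=[CH:1]/c1ccncc1>>[CH2:9]=[O:6].C[NH:7][CH2:1]c1ccncc1`. The alcohol is methanol: C9 carries O6 and three hydrogens, H9 among them, and has no carbon neighbour, while O6 carries only C9 and H6. The partner is an imine. N7 bears a methyl group and is double-bonded to C1. C1 bears one hydrogen and a pyridine ring, joined directly through the ring carbon opposite the ring nitrogen. In this step methanol passes two hydrogens to the imine. H9-C9 breaks and H9-C1 forms, carrying H9 from the methanol carbon to the imine carbon. O6-H6 breaks and H6-N7 forms, carrying H6 from the hydroxyl oxygen to the imine nitrogen. C9-O6 rises to a double bond, and the product on this side is formaldehyde. C1-N7 drops to a single bond, and the other product is an amine: C1 is now a methylene group carrying the former H9 beside its original hydrogen, and N7 now bears the former H6. 54 reactions that we have computed ourselves make up a card (a summary in numbers, counted over reactions of one class) of this reaction's class: each is, as drawn, an uncatalysed transfer of two hydrogens from an alcohol to an imine; without exception they pair an alkanol, a primary alcohol, or a secondary alcohol with a methyl group on the carbinol carbon, with an imine of formaldehyde, an N-methyl aldimine of another aldehyde or an imine of acetone; their size: 7 to 11 non-hydrogen atoms in all. Electronic energies throughout, at ωB97M-V/def2-TZVP//B3LYP-D3(BJ)/def2-SVP in the gas phase; barriers are measured from the separated molecules. From 28.1 kcal/mol to 31.3 kcal/mol run the middle eight tenths of the card's barriers; the median of all is 29.4 kcal/mol. As an estimate for a member left out, the median of the others has a mean absolute error of 1.0 kcal/mol; for 85% of the members it lies within two kcal/mol. Made without this reaction, the estimate is 29.4 kcal/mol. For this reaction the calculation gives a barrier of 31.5 kcal/mol. The range of eight in ten of the card's barriers has this one over its upper end. The estimate stands 2.1 kcal/mol too low, which is larger than the 1.0 kcal/mol that the card errs by on the mean. At the saddle point, for H9-C1 the card's middle eight tenths run from 1.51 Å to 1.54 Å, the card's estimate is 1.53 Å, the calculated length 1.53 Å; for H6-N7 the card's middle eight tenths run from 1.10 Å to 1.16 Å, the card's estimate is 1.14 Å, the calculated length 1.10 Å; for H9-C9 the card's middle eight tenths run from 1.26 Å to 1.29 Å, the card's estimate is 1.28 Å, the calculated length 1.29 Å; for O6-H6 the card's middle eight tenths run from 1.32 Å to 1.47 Å, the card's estimate is 1.37 Å, the calculated length 1.45 Å.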